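Bonds to make and change in `C=CC[N+:5](=[CH2:7])[O-:8].COB(OC)[C:1]#[CH:4]>>C=CC[N:5]1[CH2:7][C:1](B(OC)OC)=[CH:4][O:8]1`: C7-C1 and O8-C4 form, no bond breaks outright, C7-N5 drops to a single bond and C1-C4 drops to a double bond.

The left-hand molecule is a three-atom chain running C7, N5, O8. N5 carries the positive formal charge, with a double bond to C7 and a single bond to O8, and O8 carries the negative one. C7 is a bare methylene end with two hydrogens. The third substituent on N5 is an allyl group, attached through its methylene carbon.

The right-hand molecule is dimethyl ethynylboronate, with a triple bond between C1 and C4. C1 bears the boron atom, and the boron bears two methoxy groups. C4 is the terminal carbon and bears one hydrogen.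

New in the product is a ring of five atoms: N5, C7, C1, C4 and O8. N5 and O8 have lost their formal charges. C7 now links N5 to C1, C1 is a ring alkene carbon carrying boron, and C4 is a ring alkene carbon bonded to O8 and hydrogen.

The numbers of 39 reactions of our own computing, each, as drawn, a 1,3-dipolar cycloaddition of a nitrone to an alkyne, stand together on a card (a summary in numbers, counted over reactions of one class) of this reaction's class; all of them pair a nitrone with a terminal alkyne; of each the card counts the path that bonds the substituted carbon of the alkyne to the carbon end of the dipole. At ωB97M-V/def2-TZVP//B3LYP-D3(BJ)/def2-SVP in the gas phase, all energies are electronic; a barrier counts from the separated molecules. The card's barriers: median 11.8 kcal/mol; eight in ten from 9.1 kcal/mol to 13.7 kcal/mol. As an estimate for a member left out, the median of the others has a mean absolute error of 1.8 kcal/mol; for 62% of the members it lies within two kcal/mol. For this reaction, left out of the count, the card says 11.8 kcal/mol. This reaction's calculated barrier is 10.1 kcal/mol. This reaction's barrier falls inside the span of eight of ten of the card's barriers. The estimate is 1.7 kcal/mol too high; this miss is about as large as the card's mean error, 1.8 kcal/mol. At the saddle point, C7-C1 spans 2.16 Å to 2.26 Å over the card's middle eight tenths, is estimated at 2.22 Å and calculated at 2.28 Å; O8-C4 spans 1.98 Å to 2.12 Å over the card's middle eight tenths, is estimated at 2.08 Å and calculated at 1.92 Å.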